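Question: from the structures alone, how high is the barrier of `O[C:1](O)=[O:8].N[CH:6]=O>>N[C:6](=O)[O:8][CH:1](O)O`, how long are the two bonds to the shifting hydrogen at the saddle point, and where does that saddle point stand between the two sides?

The forecaster could see the two reactants, `[O:8]=[C:1](O)O` and `N[CH:6]=O`, the single product `N[C:6](=O)[O:8][CH:1](O)O`, the bonds that change, and the method and medium of the calculation. It saw no energy, no length and no bond order. The drawn structures say this much to anyone. H6 is bonded to C6 in the reactant and to C1 in the product. C6-H6 breaks and C1-H6 forms. O8 is the doubly bonded oxygen on C1 in the reactant, and in the product it bridges C1 and C6. O8-C6 forms, and C1-O8 drops to a single bond. C1, O8, C6 and H6 make up a ring of four atoms at the saddle point. C6 bears an amino group and its own doubly bonded oxygen on both sides of the equation. C1 bears two hydroxyl groups on both sides.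

On the barrier, the forecaster reasoned that the amino group feeds electron density into the amide carbonyl group. It reasoned that C6 should therefore be a poor target for attack by O8, and that H6 should be a reluctant hydride to give away. The forecaster thought that the two hydroxyl groups do the same to the other carbonyl group, so that C1 should accept a hydride only unwillingly. Both effects were expected to add to the barrier. The forecaster argued that the tight four-atom ring would add a further cost, with one hydrogen and one oxygen both bridging the same two carbons. It reasoned that no acid or base stands by to relay the hydrogen, so the barrier should be that of a difficult hydride shift.

On the geometry, the forecaster judged the two sides of the equation to be roughly balanced in energy. The hydrogen was therefore expected to sit between C6 and C1 at about equal distance, a shade closer to C6. The transition state should then be central.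

Now the calculation, beginning with the geometry. The saddle point shows lengths of 1.41 Å for C1-H6 and 1.77 Å for O8-C6 and 1.39 Å for C6-H6 at the transition state. A word on terms: by bond order is meant the Wiberg bond order in the IAO basis, by charge the IAO charge, at B3LYP-D3(BJ)/def2-SVP on the data set's geometries. At the saddle point the calculation gives a bond order of 0.40 for C1-H6 at the transition state, a bond order of 0.40 for C6-H6 and a bond order of 0.44 for O8-C6. The bond between C1 and O8 keeps a bond order of 1.13 for C1-O8. On how far each bond to hydrogen has come: C1-H6 has made 44% of its change in bond order, and C6-H6 has made 55% of its change in bond order. For the carbon-oxygen bond, O8-C6 has made 42% of its change in bond order. Over the set, the three forming and breaking bonds have made 47% of their change in bond order on average, and the calculation gives a synchronicity of 0.92 at the transition state. The hydrogen in the ring carries a charge of 0.02 e on H6 at the transition state.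

For the energies, the level is B3LYP-D3/TZVP in the gas phase and the energies are given in electronic energy, unless something else is named; a barrier is counted from the separate reactants, each as the data set optimised it on its own. Bond orders and charges are ours, at B3LYP-D3(BJ)/def2-SVP on the geometries of the RGD1 data set; the energies are that set's own, at B3LYP-D3/TZVP; the set assigned the saddle point to this reaction with a trained classifier, and it reports no path followed from it at a DFT level. The calculation gives a 60.1 kcal/mol barrier in electronic energy at B3LYP-D3/TZVP in the gas phase (above the separate reactants, each as the data set optimised it on its own). For the step as a whole it gives a reaction energy of -12.2 kcal/mol in electronic energy at B3LYP-D3/TZVP in the gas phase (between the molecules of the two sides, each as the data set optimised it on its own). The way back has a reverse barrier in electronic energy at B3LYP-D3/TZVP in the gas phase (above the product as the data set optimised it on its own) that comes to 72.4 kcal/mol.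

The verdicts, item by item. On the barrier: the blind forecast of 48.0 kcal/mol for the barrier in electronic energy at B3LYP-D3/TZVP in the gas phase (above the separate reactants, each as the data set optimised it on its own) was 12.1 kcal/mol too low. On the forming bond to hydrogen: the blind forecast of 1.38 Å for C1-H6 at the transition state was 0.03 Å too short, which counts as a hit. On the breaking bond to hydrogen: the forecast of 1.32 Å for C6-H6 was 0.07 Å too short, which counts as a hit. On the place of the saddle point: the blind forecast that the transition state would be central holds: this is a central transition state.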